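Read `C[C:3]1=[CH:4][CH:6]=[CH:9]C1.C[CH:2]=[O:7]>>C[C@@:3]12C[C@@H:9]([CH:6]=[CH:4]1)[C@H:2](C)[O:7]2` from left to right: the bonds to make are C9-C2 and C3-O7, while C2-O7, C4-C3 and C9-C6 are drawn double and each drops to a single bond, and C6-C4 rises to a double bond. The step drawn here, read from left to right, is a hetero-Diels-Alder reaction of a diene with a heterodienophile. No atom loses a bonded partner anywhere in the drawing. The left side holds two molecules. The diene is methylcyclopentadiene, a five-membered carbon ring in which one methylene links C3 and C9. Its partner is acetaldehyde, whose carbonyl carbon is C2 and whose carbonyl oxygen is O7. The right side holds one molecule, a bicyclic ether: a six-membered ring contains the oxygen, and the methylene bridges that ring between C3 and C9. C3 carries a methyl group, C2 carries a methyl group and a hydrogen, and C9 carries a hydrogen. The product as drawn has three stereocentres, at C3, C9 and C2.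

Throughout this class two molecules become one; the geometries, the harmonic frequencies and the energies all come from one level, B3LYP-D3(BJ)/def2-SVP in the gas phase; for both reaction energies the reactant side's energy is taken off the product side's: a difference between the separate, relaxed molecules of the two sides; 298.15 K, every species an ideal gas at 1 atm. This step's reaction energy is -9.9 kcal/mol in electronic energy and 9.3 kcal/mol in free energy: a correction of +19.2 kcal/mol. +15.6 kcal/mol is the entropy term by itself: two freely moving molecules have become one, which trades translation and rotation for vibration; the remaining +3.6 kcal/mol of the correction comes from zero-point energy and thermal enthalpy. Class aside, over 22,021 computed steps in which two molecules become one, none larger than 28 non-hydrogen atoms, +18.1 kcal/mol is the median correction, and from +16.1 kcal/mol to +19.7 kcal/mol lie four in five; for a step whose class is not counted, that gives: electronic reaction energy plus 18.1 kcal/mol, margin 2.0 kcal/mol. That count is mostly of cycloadditions, though, and a whole class of any kind can lie outside its margin, often at about 15 kcal/mol. Set apart as this class, 648 counted steps show a median correction of +18.7 kcal/mol, with +17.1 kcal/mol to +19.4 kcal/mol for four in five; this step's own correction lies inside that range. Knowing the class sharpens the estimate: add 18.7 kcal/mol to the electronic reaction energy of a further step to reach the one in free energy, margin 1.6 kcal/mol, that range's farthest reach from its median; what the margin covers is the correction's spread, not the error of a reaction energy. For this step the count of molecules alone leads to 8.2 kcal/mol, the calculation to 9.3 kcal/mol: a gap of 1.1 kcal/mol, inside the count's margin of 2.0 kcal/mol. The class's rule, worked likewise: -9.9 kcal/mol plus 18.7 kcal/mol gives 8.8 kcal/mol, 0.5 kcal/mol from the computed 9.3 kcal/mol, inside the class's margin of 1.6 kcal/mol; here the class's rule comes nearer.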